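The question is how high the barrier of the step `C=C(C)/[C:8](O)=[C:9](\[NH2:7])[CH3:6]>>C=C(C)[C:8](O)([C-:9]=[NH2+:7])[CH3:6]` lies, and how far that number differs between levels of theory on the same optimised structures.

C6-C8 has to form and C6-C9 has to break, so the methyl carbon C6 moves from C9 to C8. In the same step, C8-C9 drops to a single bond and C9-N7 rises to a double bond. In the reactant, C8 carries the hydroxyl group and a branch with a methylene end, while C9 carries the amino nitrogen N7 and the methyl carbon C6. In the product, C8 has four single bonds: to the hydroxyl oxygen, the branch, C6 and C9. C9 has two neighbours, C8 and N7, and the drawing puts a formal negative charge on C9 and a formal positive charge on N7.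

The calculation locates a saddle point for this shift, where three of the four labelled atoms form a ring and a bond that changes lies outside it. The saddle point and the minima on both sides were optimised at B3LYP-D3(BJ)/def2-SVP in the gas phase, and every other level here is a single point on those structures.

What does it cost to reach the saddle point? What separates the two ends of the path? How far do these numbers differ from level to level, and what does the dispersion term contribute?

What follows is electronic energy at B3LYP-D3(BJ)/def2-SVP in the gas phase wherever nothing else is named, with each barrier counted from the minimum at the reactant end of the path. Reaching the saddle point takes a barrier in electronic energy above the minimum at the reactant end of the path at B3LYP-D3(BJ)/def2-SVP in the gas phase that comes to 78.8 kcal/mol. For the whole step, the calculation yields a reaction energy in electronic energy between the minima at the two ends of the path at B3LYP-D3(BJ)/def2-SVP in the gas phase that comes to 33.7 kcal/mol.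

Next in line, a single point with the dispersion term taken off gives a barrier in electronic energy above the minimum at the reactant end of the path at B3LYP/def2-SVP//B3LYP-D3(BJ)/def2-SVP in the gas phase that comes to 79.5 kcal/mol. For the whole step, it provides a reaction energy in electronic energy between the minima at the two ends of the path at B3LYP/def2-SVP//B3LYP-D3(BJ)/def2-SVP in the gas phase that comes to 34.3 kcal/mol. At B3LYP-D3(BJ)/def2-SVP, in electronic energy, the D3(BJ) dispersion term moves the barrier, counted from the minimum at the reactant end of the path, by 0.7 kcal/mol, which counts as about the same.

The remaining single point, on the same structures, gives a barrier in electronic energy above the minimum at the reactant end of the path at M06-2X/def2-TZVP//B3LYP-D3(BJ)/def2-SVP in the gas phase that comes to 75.5 kcal/mol. For the whole step, it arrives at a reaction energy in electronic energy between the minima at the two ends of the path at M06-2X/def2-TZVP//B3LYP-D3(BJ)/def2-SVP in the gas phase that comes to 30.8 kcal/mol. Going from B3LYP-D3(BJ)/def2-SVP to M06-2X/def2-TZVP//B3LYP-D3(BJ)/def2-SVP, in electronic energy in the gas phase, lowers the barrier, counted from the minimum at the reactant end of the path, by 3.3 kcal/mol.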